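`C=C/[CH:9]=[CH:3]\[CH:7]=[CH:4]/[CH2:8]c1ccccn1`

Same in both reactions: a chain of three double bonds, a carbon C8 capping one end of it, and one hydrogen, H8, moving from C8 to C9. H8-C9 forms and H8-C8 breaks in the same step. C8-C4 and C7-C3 rise to double bonds, while C4-C7 and C3-C9 drop to single bonds. The vinyl group on C9 stays as drawn. The 2-pyridyl member runs `C=C/[CH:9]=[CH:3]\[CH:7]=[CH:4]/[CH2:8]c1ccccn1>>C=C[CH2:9]/[CH:3]=[CH:7]\[CH:4]=[CH:8]\c1ccccn1`, and the trifluoromethyl member runs `C=C/[CH:9]=[CH:3]\[CH:7]=[CH:4]/[CH2:8]C(F)(F)F>>C=C[CH2:9]/[CH:3]=[CH:7]\[CH:4]=[CH:8]\C(F)(F)F`.

The one thing changed is the group on C8: a 2-pyridyl ring in one member, a trifluoromethyl group in the other. That puts the change directly on a reacting atom, the carbon that gives up H8. The ring is joined to C8 through its carbon next to nitrogen. Nothing else in the chain differs.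

What does swapping this group do to the barrier? What does it do to the bonds at the transition state, and where does each step end?

Barrier goes down in my notes like this. Energies are given in electronic energy at ωB97M-V/def2-TZVP//B3LYP-D3(BJ)/def2-SVP in the gas phase, unless something else is named, and a barrier is counted from the reactant at its lowest located minimum. In the calculation, going from the trifluoromethyl member to the 2-pyridyl member lowers the barrier in electronic energy above the reactant at its lowest located minimum at ωB97M-V/def2-TZVP//B3LYP-D3(BJ)/def2-SVP in the gas phase by 3.4 kcal/mol, from 42.6 kcal/mol to 39.2 kcal/mol.

Now the transition state of each member. Charges are IAO charges and bond orders are Wiberg bond orders in the IAO basis, at B3LYP-D3(BJ)/def2-SVP. As for its place on the path, the transition state is central in both members.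

Take H8-C8 next, the bond on the carbon carrying the group, then H8-C9, the bond on the receiving carbon. The two members are about the same in the share of its change in bond order that H8-C9 has made, the share of its change in bond order that H8-C8 has made, the charge on H8 and the charge on C9, all at the transition state. How do these two bonds stand against each other in the trifluoromethyl member? At the transition state of the trifluoromethyl member, H8-C8 and H8-C9 are about equally far along.

C8 itself holds the varied group, and its charge is the next thing to look at. The charge on C8 at the transition state of the trifluoromethyl member, -0.26 e, is more negative than that at the transition state of the 2-pyridyl member, -0.21 e.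

Over at the product side of the step, the reaction energy in electronic energy between the separate, relaxed molecules of the two sides at ωB97M-V/def2-TZVP//B3LYP-D3(BJ)/def2-SVP in the gas phase for the 2-pyridyl member, -0.6 kcal/mol, is lower than that for the trifluoromethyl member, 5.5 kcal/mol.

How far does the gap between the two barriers hang on the level of theory? The barrier in electronic energy above the reactant at its lowest located minimum at B3LYP-D3(BJ)/def2-SVP in the gas phase for the 2-pyridyl member, 36.6 kcal/mol, is lower than that for the trifluoromethyl member, 40.3 kcal/mol.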